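`C[Si](C)(C)O[C:7]1=[CH:1][CH2:9][N:5]=[N:6][C@H:8]1C>>C[Si](C)(C)O/[C:7](=[CH:8]/C)[CH:1]=[CH2:9].[N:6]#[N:5]`

`C[C@@H:8]1[N:6]=[N:5][CH2:9][CH:1]=[C:7]1Br>>C/[CH:8]=[C:7](/Br)[CH:1]=[CH2:9].[N:6]#[N:5]`

The two reactions shown share their class: either one, taken from left to right as drawn, is a retro-Diels-Alder loss of dinitrogen from a 3,6-dihydropyridazine to a diene.

The single change between the two structures is the group on C7: a trimethylsiloxy group, bound through its oxygen, in the trimethylsiloxy member and a bromine atom in the bromo member. On the left-hand side of each reaction stands one molecule, a six-membered ring of C7, C1, C9, N5, N6 and C8, with a methyl group on C8 and double bonds at C7-C1 and N5-N6. On the right-hand side stand two molecules, dinitrogen and an open-chain diene. The bonds that change are the same in both reactions. C8-N6 and C9-N5 break. C8-C7 rises to a double bond, C1-C9 rises to a double bond, and C7-C1 drops to a single bond. N5 and N6 are joined by a triple bond on the right-hand side. On the left-hand side the changed group stands on C7, a ring carbon of the C7-C1 double bond and the neighbour of C8, which carries the bond to N6 that breaks. On the right-hand side it stands on the same C7, doubly bound to C8 and singly bound to C1, an inner carbon of the diene.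

Reactants and products keep their gas-phase structures, and the solvent model is applied to these in a single-point calculation; two reaction energies within 1.0 kcal/mol of each other are too close to call; otherwise the more negative one is named as the lower; a reaction energy is, for both members, the difference between the separate, relaxed molecules of the two sides, left-hand side subtracted from right-hand side; neither the kind of energy nor the level changes: each number is an electronic reaction energy at B3LYP-D3(BJ)/def2-SVP. The trimethylsiloxy member's reaction energy in the gas phase amounts to -30.2 kcal/mol, the bromo member's to -31.2 kcal/mol: too close to call, the difference being 1.0 kcal/mol. In a conductor-like polarizable continuum model of acetonitrile the trimethylsiloxy member shows a reaction energy of -27.2 kcal/mol, the bromo member one of -28.5 kcal/mol: a difference of 1.3 kcal/mol, and the bromo member lies lower. The difference, the bromo member's reaction energy less the trimethylsiloxy member's, is what a formal exchange would cost or give: the bromo member's reaction forwards together with the trimethylsiloxy member's backwards. The shifts from the gas phase to the conductor-like model of acetonitrile are +3.0 kcal/mol (the trimethylsiloxy member) and +2.7 kcal/mol (the bromo member); the difference reads -1.0 kcal/mol in the gas phase and -1.3 kcal/mol in the conductor-like model of acetonitrile and so changes by 0.3 kcal/mol. For 315 counted pairs from 253 reactions of the class, a reaction energy shifts by 3.2 kcal/mol in the median, a difference by 0.4 kcal/mol (sizes only); eight in ten differences change by 0.8 kcal/mol at most; 240 pairs can be ranked in the gas phase, and in the conductor-like model of acetonitrile the ranking is unchanged in 221, reversed in 1 and lost, as too close, in 18; the pairs counted for the class include this pair. Given a further pair from this class, take the difference as it stands in the gas phase and use that value in the conductor-like model of acetonitrile: eight pairs out of ten stay within 0.8 kcal/mol; in 221 of the 240 ranked pairs the lower member stays the same; one reaction energy alone shifts by 3.2 kcal/mol in the median, at least double the 0.4 kcal/mol of a difference; whether the continuum model is right in itself, these counts do not say. This pair's own difference changes by 0.3 kcal/mol between the two settings, within the rule's 0.8 kcal/mol; no ranking can be given in the gas phase; in the conductor-like model of acetonitrile the bromo member is the lower.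

How often such an estimate holds was counted on some computed cases of the class; for further cases it may hold less often.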